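`COC(OC)[S@:1](=O)[O:8][CH2:5][CH:7]=[C:2](C)C`

Two bonds are at issue: C2-S1 has to form and C5-O8 has to break. What do the structures say about where those atoms stand? The reaction as drawn is `COC(OC)[S@:1](=O)[O:8][CH2:5][CH:7]=[C:2](C)C>>COC(OC)[S:1](=O)(=[O:8])[C:2](C)(C)[CH:7]=[CH2:5]`. The step drawn here, read from left to right, is a [2,3] rearrangement of an allyl sulfinate to an allyl sulfone. On the left, S1 carries the dimethoxymethyl group, one oxygen drawn double and O8, and O8 is bonded to the methylene carbon C5; C5 is joined to C7, and C7 is double-bonded to C2, which bears two methyl groups. On the right, S1 is bonded to C2, C7-C5 rises to a double bond, C2-C7 drops to a single bond, and O8-S1 rises to a double bond. In the calculation, the reacting atoms at the saddle point form a ring of five atoms.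

What has to be known next is the height of that saddle point, and a height is always a height at some level. The saddle point and the minima on both sides were optimised at B3LYP-D3(BJ)/def2-SVP in the gas phase; each other level here is a single point on those geometries. Two things stay open. How far does the barrier differ from level to level? And what sign does each level give the reaction energy?

What follows is electronic energy at B3LYP-D3(BJ)/def2-SVP in the gas phase, with each barrier counted from the reactant at its lowest located minimum, wherever nothing else is named. For the climb to the saddle point, the calculation gives a 28.0 kcal/mol barrier above the reactant at its lowest located minimum, in electronic energy at B3LYP-D3(BJ)/def2-SVP in the gas phase. The two ends of the step are separated by a 2.9 kcal/mol reaction energy between the reactant and the product, each at its lowest located minimum, in electronic energy at B3LYP-D3(BJ)/def2-SVP in the gas phase.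

Now the basis set alone is replaced, with B3LYP-D3(BJ)/6-31G(d) on those geometries. What is the barrier there? On those geometries the calculation yields a 27.6 kcal/mol barrier above the reactant at its lowest located minimum, in electronic energy at B3LYP-D3(BJ)/6-31G(d)//B3LYP-D3(BJ)/def2-SVP in the gas phase. The ends of the step carry a 0.3 kcal/mol reaction energy between the reactant and the product, each at its lowest located minimum, in electronic energy at B3LYP-D3(BJ)/6-31G(d)//B3LYP-D3(BJ)/def2-SVP in the gas phase. With B3LYP-D3(BJ)/def2-SVP as the reference, B3LYP-D3(BJ)/6-31G(d)//B3LYP-D3(BJ)/def2-SVP moves the barrier, counted from the reactant at its lowest located minimum, by no more than 0.4 kcal/mol, in electronic energy in the gas phase: the two values count as about the same.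

A sceptic asks the same of M06-2X/6-311+G(d,p), where functional and basis set are both replaced. What does it make of the saddle point? Its barrier comes out as a 36.1 kcal/mol barrier above the reactant at its lowest located minimum, in electronic energy at M06-2X/6-311+G(d,p)//B3LYP-D3(BJ)/def2-SVP in the gas phase. For the ends of the step, the calculation returns a 1.3 kcal/mol reaction energy between the reactant and the product, each at its lowest located minimum, in electronic energy at M06-2X/6-311+G(d,p)//B3LYP-D3(BJ)/def2-SVP in the gas phase. With B3LYP-D3(BJ)/def2-SVP as the reference, M06-2X/6-311+G(d,p)//B3LYP-D3(BJ)/def2-SVP gives a barrier, counted from the reactant at its lowest located minimum, that is 8.1 kcal/mol higher, in electronic energy in the gas phase.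

One level remains, ωB97X-D/def2-TZVP. What number does it put on the saddle point? On the same geometries the calculation brings a 30.9 kcal/mol barrier above the reactant at its lowest located minimum, in electronic energy at ωB97X-D/def2-TZVP//B3LYP-D3(BJ)/def2-SVP in the gas phase. Between the ends of the step stands a -10.3 kcal/mol reaction energy between the reactant and the product, each at its lowest located minimum, in electronic energy at ωB97X-D/def2-TZVP//B3LYP-D3(BJ)/def2-SVP in the gas phase. With B3LYP-D3(BJ)/def2-SVP as the reference, ωB97X-D/def2-TZVP//B3LYP-D3(BJ)/def2-SVP gives a barrier, counted from the reactant at its lowest located minimum, that is 2.9 kcal/mol higher, in electronic energy in the gas phase.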